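Which bonds have to be made and broken in `Clc1ccc([C:9]#[CH:3])cc1.C1CO[BH:4]O1>>Clc1ccc(/[CH:9]=[CH:3]/[B:4]2OCCO2)cc1`? C3-B4 forms, C9-H4 forms, and B4-H4 breaks. The step drawn here, read from left to right, is a hydroboration of an alkyne by a free monomeric borane, boron and hydrogen adding to one side over four centres. Three questions remain open for a sceptic. How high is the saddle point on this path? In which kind of energy is that height quoted? From which starting point is it counted?

No height means anything until its convention is fixed. Here, unless the sentence names something else, read every energy as electronic energy at ωB97M-V/def2-TZVP on geometries from B3LYP-D3(BJ)/def2-SVP in the gas phase and every barrier as measured from the separated molecules. The saddle point of the step then stands at a 35.1 kcal/mol barrier in electronic energy above the separated molecules at ωB97M-V/def2-TZVP//B3LYP-D3(BJ)/def2-SVP in the gas phase.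

Is bare electronic energy enough? The vibrations have to be asked about next. At their zero point, the calculation has a 34.9 kcal/mol barrier in electronic energy with zero-point energy above the separated molecules at ωB97M-V/def2-TZVP//B3LYP-D3(BJ)/def2-SVP in the gas phase. The enthalpy of activation is the heat that must be taken up, at constant pressure, in going from the starting molecules to the transition state. Counted that way, the step shows a 34.5 kcal/mol barrier in enthalpy above the separated molecules at ωB97M-V/def2-TZVP//B3LYP-D3(BJ)/def2-SVP in the gas phase.

What does free energy say? The harmonic treatment yields a 46.4 kcal/mol barrier in free energy (harmonic, 1 atm) above the separated molecules at ωB97M-V/def2-TZVP//B3LYP-D3(BJ)/def2-SVP in the gas phase. Does the handling of the low modes matter? Their treatment after Grimme brings a 47.3 kcal/mol barrier in free energy (low modes after Grimme, 1 atm) above the separated molecules at ωB97M-V/def2-TZVP//B3LYP-D3(BJ)/def2-SVP in the gas phase. And the standard state? With the other standard state, the same treatment has a 45.4 kcal/mol barrier in free energy (low modes after Grimme, 1 M) above the separated molecules at ωB97M-V/def2-TZVP//B3LYP-D3(BJ)/def2-SVP in the gas phase.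

One question is still open: is the separated pair the right zero? The other count places the saddle point at a 40.9 kcal/mol barrier in electronic energy above the complex of the two partners at ωB97M-V/def2-TZVP//B3LYP-D3(BJ)/def2-SVP in the gas phase. In free energy, with the same low modes and standard state, the complex gives a 41.0 kcal/mol barrier in free energy (low modes after Grimme, 1 M) above the complex of the two partners at ωB97M-V/def2-TZVP//B3LYP-D3(BJ)/def2-SVP in the gas phase. How far apart do the two zeros lie with the double-zeta basis of the geometries? There, counted from the complex of the two partners the barrier in electronic energy at B3LYP-D3(BJ)/def2-SVP in the gas phase is 7.7 kcal/mol higher than counted from the separated molecules. One caution: in a basis of this size each partner borrows the other's basis functions once the two are close, which lowers the complex and the transition state by a few kcal/mol against the separated molecules (basis-set superposition).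

What remains is where the step leads. The path has a -44.6 kcal/mol reaction energy in electronic energy between the minima at the two ends of the path at ωB97M-V/def2-TZVP//B3LYP-D3(BJ)/def2-SVP in the gas phase. The step shows a -46.5 kcal/mol reaction energy in electronic energy between the minima at the two ends of the path at B3LYP-D3(BJ)/def2-SVP in the gas phase.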